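Straight off the drawing, `[N-:9]=[N+:5]=[O:8].C[C:4]#[C:6]c1cccc(F)c1>>C[c:4]1[o:8][n:5][n:9][c:6]1-c1cccc(F)c1`: a methyl group sits on C4 and an aryl group on C6, the two ends of the triple bond in `C[C:4]#[C:6]c1cccc(F)c1`. The step drawn here, read from left to right, is a 1,3-dipolar cycloaddition of nitrous oxide to an alkyne. The aryl group is a phenyl ring with fluorine meta to the ring carbon bonded to C6. The other molecule, `[N-:9]=[N+:5]=[O:8]`, is an unbranched chain of three atoms with N5 in the middle, double-bonded to both O8 and N9, and it carries no substituent at all. N5 bears the formal positive charge, terminal N9 the formal negative charge, and terminal O8 none. Two bonds form: O8-C4 and N9-C6. That puts the oxygen end of the chain on the methyl-bearing carbon and the nitrogen end on the aryl-bearing carbon. In the product `C[c:4]1[o:8][n:5][n:9][c:6]1-c1cccc(F)c1` the atoms C4, O8, N5, N9 and C6 make up a five-membered ring, and C4-C6, the triple bond of the alkyne, is now one of its ring bonds. Barriers are heights above the separated molecules; every structure stays as optimised in the gas phase; a solvent model changes the energy alone; all barriers rest on electronic energies from B3LYP-D3(BJ)/def2-SVP. This step has a barrier of 26.5 kcal/mol in a conductor-like polarizable continuum model of acetonitrile and one of 25.7 kcal/mol in the SMD (solvation model based on density) continuum model of acetonitrile; that makes a shift of -0.8 kcal/mol. Taking the 99 counted steps of the class together, eight of ten shifts lie from -1.2 kcal/mol to -0.7 kcal/mol, around a median of -1.1 kcal/mol; this step, itself counted, lies within that span. When a further step of the class is taken up, take 1.1 kcal/mol off its barrier in the conductor-like model of acetonitrile to estimate the one in the SMD model of acetonitrile; the margin that goes with the estimate is 0.4 kcal/mol, the span's greatest distance from the median; the margin speaks of the shift alone and leaves open whether either model is right. Worked through for this step, 26.5 kcal/mol less 1.1 kcal/mol equals 25.4 kcal/mol; in the SMD model of acetonitrile the calculation finds 25.7 kcal/mol; the gap, 0.3 kcal/mol, lies inside the margin; with nothing taken off the gap would be 0.8 kcal/mol.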